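This case concerns one reaction step, and the discussion follows it from the reactant end of the path. At that end, no bond yet joins the nitrone `C=[N+]([O-])CC` to the alkyne `C#CCOCC`. The step as drawn, with labels on the reacting atoms, is `CC[N+:6](=[CH2:9])[O-:2].CCOC[C:5]#[CH:3]>>CCOC[C:5]1=[CH:3][CH2:9][N:6](CC)[O:2]1`. The step drawn here, read from left to right, is a 1,3-dipolar cycloaddition of a nitrone to an alkyne.

In the nitrone, N6 bears the positive formal charge, an ethyl group and a double bond to the methylene carbon C9, while O2, singly bonded to N6, bears the negative formal charge. In the alkyne, C3 is the terminal carbon, and it is triply bonded to C5, which carries the ethoxymethyl group. The product `CCOC[C:5]1=[CH:3][CH2:9][N:6](CC)[O:2]1` holds a ring of five atoms: O2, N6, C9, C3 and C5. Two bonds form to close it: C9-C3 forms, and O2-C5 forms. C9-N6 drops to a single bond, and C3-C5, drawn triple in the alkyne, is drawn double in the ring. N6 keeps its ethyl group, C5 keeps its ethoxymethyl group, and both formal charges are gone from the drawing. The drawing fixes which atoms are joined; it leaves the energies open, and these can come from the calculation alone.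

For what follows, the level here is B3LYP-D3(BJ)/def2-SVP in the gas phase and the kind of energy electronic energy, save where another is named; a barrier is measured from the complex of the two partners. By bond order is meant the Wiberg bond order in the IAO basis, by charge the IAO charge.

Where on the path does the transition state lie? The transition state is reached at 39% of the stretch of the path in which the bonds change. How far have the bond changes come there? Judged by how far the bond changes have come at the transition state, 31% on average (under 40% early, over 60% late), the transition state is early; the per cent of the stretch says where it lies on the way, which is another measure. What do C9-C3 and O2-C5 measure at that point? Once 39% of the stretch of the path in which the bonds change lies behind, the electronic energy at B3LYP-D3(BJ)/def2-SVP in the gas phase has come to 12.9 kcal/mol above the complex of the two partners; C9-C3 measures 2.13 Å (bond order 0.38), O2-C5 measures 2.17 Å (0.28).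

How high is the barrier of this step? In the calculation, the step has a 12.9 kcal/mol barrier at B3LYP-D3(BJ)/def2-SVP in the gas phase, in electronic energy, above the complex of the two partners. Beside it stands a 16.5 kcal/mol barrier at ωB97M-V/def2-TZVP//B3LYP-D3(BJ)/def2-SVP in the gas phase, in electronic energy, above the complex of the two partners. The path has a single stage.

Beyond the transition state, the atoms to look at are again C9 and C3, then O2 and C5. Once 75% of the stretch of the path in which the bonds change lies behind, the electronic energy at B3LYP-D3(BJ)/def2-SVP in the gas phase has come to 9.0 kcal/mol below the complex of the two partners; C9-C3 measures 1.65 Å (bond order 0.89), O2-C5 measures 1.80 Å (0.71).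

From the point at 75% of that stretch the energy has 35.7 kcal/mol yet to fall to the minimum at the product end of the path. The calculation gives a reaction energy of -44.7 kcal/mol at B3LYP-D3(BJ)/def2-SVP in the gas phase, in electronic energy, between the minima at the two ends of the path.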